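`COC(=O)c1ccc([C:4]#[C:3][CH2:9][O:7][S@@:2](C)=O)cc1`

Study notes on one step. Two bonds to keep track of: C4-S2 has to be made and C9-O7 has to be broken, in `COC(=O)c1ccc([C:4]#[C:3][CH2:9][O:7][S@@:2](C)=O)cc1>>COC(=O)c1ccc([C:4](=[C:3]=[CH2:9])[S:2](C)(=O)=[O:7])cc1`. As drawn, from left to right, this step is a [2,3] rearrangement of a propargyl sulfinate to an allenyl sulfone. The reactant is a methyl benzoate with a three-carbon chain on the ring position para to the ester group. That chain starts at C4, the alkyne carbon bonded to the ring, passes through the triple bond to C3, and ends at the methylene carbon C9. C9 carries O7, and O7 links the chain to S2. As drawn, S2 has three substituents: O7, a methyl group and a doubly bonded oxygen, and its configuration is specified. Counting along the chain, three atoms lie between S2 and C4: O7, C9 and C3. At the saddle point the reacting atoms C4, C3, C9, O7 and S2 form a ring of five atoms. The product has an allene across C4, C3 and C9: C4-C3 drops to a double bond and C3-C9 rises to a double bond. O7-S2 also rises to a double bond, which makes S2 a sulfone sulfur with two doubly bonded oxygens and a methyl group. C4 now bears the aryl ring and the sulfone group, and C9 is a terminal methylene. Counted from the reactant at its lowest located minimum: electronic energies, gas phase, geometries from B3LYP-D3(BJ)/def2-SVP throughout. This step's barrier is 33.5 kcal/mol at B3LYP-D3(BJ)/def2-SVP and 27.7 kcal/mol at B3LYP-D3(BJ)/def2-TZVP: it moves by -5.8 kcal/mol. In its class 85 steps are computed alike, median move -6.2 kcal/mol; eight of ten of those steps lie between -7.2 kcal/mol and -5.6 kcal/mol: this step lies inside that span. What carries over to a next step computed alike is the barrier at B3LYP-D3(BJ)/def2-SVP plus the class's median, with an allowance of 1.0 kcal/mol, as an estimate of the barrier at B3LYP-D3(BJ)/def2-TZVP: it held in eight of ten or more of these steps. With no median added, this step's two barriers, 33.5 kcal/mol and 27.7 kcal/mol, are 5.8 kcal/mol apart; adding the median gives 27.3 kcal/mol and leaves 0.4 kcal/mol: within the allowance. This step belongs to the 85 steps counted.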